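`CS[C:5](=[S:7])[O:3][C@H:1](C=O)[CH2:6]C(F)(F)F`

Start with what is certain. C1 carries an aldehyde group and the oxygen O3, and its neighbour C6 carries a trifluoromethyl group and the hydrogen H6. Beyond O3 stands C5, which holds the doubly bonded sulfur S7 and a sulfur bearing a methyl group. The step as drawn is `CS[C:5](=[S:7])[O:3][C@H:1](C=O)[CH2:6]C(F)(F)F>>CS[C:5]([SH:7])=[O:3].O=C/[CH:1]=[CH:6]\C(F)(F)F`. As drawn, from left to right, this step is a Chugaev elimination.

What must change? The H6-S7 bond forms, the H6-C6 bond breaks and the C1-O3 bond breaks. C6-C1 rises to a double bond, O3-C5 rises to a double bond, and C5-S7 drops to a single bond. At the transition state the reacting atoms form a ring of six atoms.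

What could be said of the height of that pass from the structures alone? The forecaster reasoned that a strong carbon-hydrogen bond and a carbon-oxygen single bond would break in one motion. It expected the partly formed new bonds to be the sole compensation at the saddle point. The forecaster thought the trifluoromethyl group would make H6 a little easier to transfer to S7. The aldehyde group should work the other way by disfavouring positive character on C1. The forecaster inferred a barrier from these opposing effects.

For the whole step, the forecaster reasoned that exchanging the carbon-sulfur double bond for a carbon-oxygen double bond would favour the products. The conjugation of the new alkene with the aldehyde should favour them too. It expected the cis trifluoromethyl group and the swap of a carbon-hydrogen bond for a sulfur-hydrogen bond to cost something. The forecaster concluded that these terms would nearly cancel and leave the step slightly downhill.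

Before any number, a sceptic asks what scale it belongs to. Here the level is ωB97M-V/def2-TZVP//B3LYP-D3(BJ)/def2-SVP in the gas phase, energies are told in electronic energy and a barrier is measured from the reactant at its lowest located minimum, save where something else is named. How high is the pass on that scale? The calculation arrives at a 47.0 kcal/mol barrier in electronic energy above the reactant at its lowest located minimum at ωB97M-V/def2-TZVP//B3LYP-D3(BJ)/def2-SVP in the gas phase. The blind forecast of 33.0 kcal/mol for the barrier in electronic energy above the reactant at its lowest located minimum at ωB97M-V/def2-TZVP//B3LYP-D3(BJ)/def2-SVP in the gas phase turned out 14.0 kcal/mol too low.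

Does that figure survive a change of method? With the saddle point and the minima on both sides kept as optimised at B3LYP-D3(BJ)/def2-SVP, the barrier in electronic energy above the reactant at its lowest located minimum in the gas phase comes to 40.6 kcal/mol at B3LYP-D3(BJ)/def2-SVP, 40.8 kcal/mol at B3LYP-D3(BJ)/6-31G(d), 41.3 kcal/mol at PBE0-D3(BJ)/def2-TZVP and 47.0 kcal/mol at ωB97M-V/def2-TZVP. Take the change of basis set first: going from B3LYP-D3(BJ)/def2-SVP to B3LYP-D3(BJ)/6-31G(d)//B3LYP-D3(BJ)/def2-SVP, in electronic energy in the gas phase, moves the barrier, counted from the reactant at its lowest located minimum, by 0.2 kcal/mol: the two values count as about the same. Now the change of functional and basis set: going from B3LYP-D3(BJ)/def2-SVP to PBE0-D3(BJ)/def2-TZVP//B3LYP-D3(BJ)/def2-SVP, in electronic energy in the gas phase, moves the barrier, counted from the reactant at its lowest located minimum, by 0.7 kcal/mol: the two values count as about the same.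

What does a surrounding continuum do? At B3LYP-D3(BJ)/def2-SVP, in electronic energy, a conductor-like polarizable continuum model of acetonitrile in place of the gas phase moves the barrier, counted from the reactant at its lowest located minimum, by 0.8 kcal/mol: the two values count as about the same. The second model of that medium needs its own check: at B3LYP-D3(BJ)/def2-SVP, in electronic energy, the SMD (solvation model based on density) continuum model of acetonitrile in place of the gas phase lowers the barrier, counted from the reactant at its lowest located minimum, by 1.1 kcal/mol. The other medium comes next: at B3LYP-D3(BJ)/def2-SVP, in electronic energy, a conductor-like polarizable continuum model of toluene in place of the gas phase moves the barrier, counted from the reactant at its lowest located minimum, by 0.5 kcal/mol: the two values count as about the same. Its second model remains: at B3LYP-D3(BJ)/def2-SVP, in electronic energy, the SMD (solvation model based on density) continuum model of toluene in place of the gas phase moves the barrier, counted from the reactant at its lowest located minimum, by 0.6 kcal/mol: the two values count as about the same.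

Where does the step lead? The path ends with a reaction energy of 9.5 kcal/mol in electronic energy between the minima at the two ends of the path at ωB97M-V/def2-TZVP//B3LYP-D3(BJ)/def2-SVP in the gas phase. The geometry's own method yields a reaction energy of 9.1 kcal/mol in electronic energy between the minima at the two ends of the path at B3LYP-D3(BJ)/def2-SVP in the gas phase. The separated molecules show a reaction energy of 15.6 kcal/mol in electronic energy between the separate, relaxed molecules of the two sides at ωB97M-V/def2-TZVP//B3LYP-D3(BJ)/def2-SVP in the gas phase. The blind forecast of -2.0 kcal/mol for the reaction energy in electronic energy between the separate, relaxed molecules of the two sides at ωB97M-V/def2-TZVP//B3LYP-D3(BJ)/def2-SVP in the gas phase turned out 17.6 kcal/mol too low.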